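Here is the problem as it is set. We take `[H]/[N:1]=[C:5](\C)[CH2:9][CH:4]=C.C[OH:6]>>C=[CH:4][C:5](C)([NH2:1])[CH2:9][O:6]C` as a single step and ask how high the barrier stands and what the five forming and breaking bonds measure at the transition state. Barriers are counted from the separate reactants, each as the data set optimised it on its own; unless something else is named they are given in electronic energy, in the gas phase, at B3LYP-D3/TZVP. The energies are the RGD1 data set's own, at B3LYP-D3/TZVP; the set assigned the saddle point to this reaction with a trained classifier and reports no path followed from it at a DFT level; bond orders and charges are ours, at B3LYP-D3(BJ)/def2-SVP on the data set's geometries.

Let us read the structures. The reactant `[H]/[N:1]=[C:5](\C)[CH2:9][CH:4]=C` has an imine, with N1 doubly bonded to C5. C5 carries a methyl group and the methylene C9, and C9 carries the vinyl carbon C4. The second reactant `C[OH:6]` brings O6 and H6. In the product `C=[CH:4][C:5](C)([NH2:1])[CH2:9][O:6]C` the vinyl group sits on C5, the methoxy oxygen sits on C9, and nitrogen is an amine. We can write the bookkeeping on the board. C5-C4 forms. C9-C4 breaks. C9-O6 forms. O6-H6 breaks. N1-H6 forms. In the drawings the imine double bond becomes a single bond. Going round N1, C5, C4, C9, O6 and H6, the reacting atoms make a ring of six.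

What kind of transition state do we have? The forecaster pictured one polycentric event, a vinyl shift between neighbouring carbons joined to capture by the alcohol and delivery of the hydrogen to nitrogen. The forecaster reasoned that C9 would have to give up one partner and take on another while its neighbour accepts the migrating group. It thought that the oxygen would have to approach a saturated carbon of weak electrophilic character, and that the hydrogen would have a long span to cover. The forecaster argued that a neutral imine and a neutral alcohol have no acid to help them, and it expected a barrier above those of ordinary pericyclic reactions. On geometry the forecaster expected C4 to sit roughly between its old and its new partner. It guessed that the breaking bond would be slightly the shorter because oxygen attack at C9 should be incomplete.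

Now the height. For this step the calculation gives a barrier in electronic energy at B3LYP-D3/TZVP in the gas phase (above the separate reactants, each as the data set optimised it on its own) that comes to 72.2 kcal/mol. On the barrier: the blind forecast of 55.0 kcal/mol for the barrier in electronic energy at B3LYP-D3/TZVP in the gas phase (above the separate reactants, each as the data set optimised it on its own) came out 17.2 kcal/mol too low. For the balance of the two sides the calculation gives a reaction energy in electronic energy at B3LYP-D3/TZVP in the gas phase (between the molecules of the two sides, each as the data set optimised it on its own) that comes to -8.3 kcal/mol. For the way back it gives a reverse barrier of 80.5 kcal/mol in electronic energy at B3LYP-D3/TZVP in the gas phase (above the product as the data set optimised it on its own).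

Next the migrating carbon. The calculation places C5-C4 at 1.87 Å at the transition state and C9-C4 at 1.84 Å. On the forming carbon-carbon bond: the forecast of 2.10 Å for C5-C4 came out 0.23 Å too long. On the breaking one: the forecast of 2.05 Å for C9-C4 came out 0.21 Å too long.

How far has each bond changed at the saddle point? A word on definitions: bond orders are Wiberg bond orders in the IAO basis and charges are IAO charges, at B3LYP-D3(BJ)/def2-SVP on the data set's geometries. For the two bonds of the shift, C5-C4 has made 47% of its change in bond order at the transition state, and C9-C4 has made 49% of its change in bond order. The calculation's comparison is that at the transition state, C9-C4 and C5-C4 are about equally far along.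

Then the hydrogen. The saddle point shows N1-H6 at 1.05 Å at the transition state and O6-H6 at 1.81 Å. In bond order terms, N1-H6 has made 84% of its change in bond order, and O6-H6 has made 86% of its change in bond order. Set against the shift, N1-H6 is further along than C9-C4 at the transition state.

What remains is the oxygen at C9. The calculation puts C9-O6 at 2.27 Å at the transition state, and C9-O6 has made 26% of its change in bond order. Beside the bond that C9 gives up, at the transition state, C9-O6 is less advanced than C9-C4. The charges at this contact are a charge of -0.69 e on O6 at the transition state and a charge of -0.15 e on C9. The imine bond shows a C5-N1 bond order of 1.26. Over the whole ring, on average the several forming and breaking bonds stand at 59% of their change in bond order, and the calculation gives a synchronicity of 0.77 at the transition state.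

In short: a barrier of 72.2 kcal/mol in electronic energy at B3LYP-D3/TZVP in the gas phase (above the separate reactants, each as the data set optimised it on its own); C5-C4 at 1.87 Å and C9-O6 at 2.27 Å and N1-H6 at 1.05 Å and C9-C4 at 1.84 Å and O6-H6 at 1.81 Å at the transition state.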